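`[H]/N=C(/C)[N@H+:4]([O-:2])[CH3:5]`

Two bonds to deal with: C5-O2 has to be made and C5-N4 has to be broken, in `[H]/N=C(/C)[N@H+:4]([O-:2])[CH3:5]>>[H]/N=C(/C)[NH:4][O:2][CH3:5]`. The steps of one class all share one pattern of changing bonds between the same elements; in this step a carbon-oxygen bond forms and a carbon-nitrogen bond breaks; the members are steps that start from one molecule, taken from a public data set and computed anew. Of a structure only the changing bonds, and which of them have an atom in common, decide on membership; 10 non-hydrogen atoms is the largest member's size.

The reactant is a single open-chain molecule built round N4. N4 carries four groups: a hydrogen, the oxygen O2, the methyl carbon C5 and an unlabelled carbon. It has a formal positive charge, and O2, bonded to N4 alone, has a formal negative charge, so the molecule is neutral overall with its two charges on neighbouring atoms. The four groups on N4 are all different, and the drawing gives that centre a defined configuration. The unlabelled carbon has a methyl group of its own and a double bond to an imine nitrogen that bears a hydrogen. C5 has three hydrogens and, as drawn, N4 as its one heavy neighbour. C5, N4 and O2 form a three-atom chain with N4 in the middle, and in this step C5 passes from the middle atom to the end atom. The product is an isomer of the reactant. New in it is the C5-O2 bond, which gives O2 a methyl group, and both N4 and O2 are now free of formal charge.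

Barriers from the minimum at the reactant end of the path, in electronic energy, in the gas phase, on geometries optimised at B3LYP-D3(BJ)/def2-SVP. This step's barrier reads 56.4 kcal/mol at B3LYP-D3(BJ)/def2-SVP and 57.3 kcal/mol at ωB97M-V/def2-TZVP, a move by +0.9 kcal/mol. Over 145 steps of the class, computed alike, that change has a median of +0.6 kcal/mol; its middle eight tenths run from -2.4 kcal/mol to +2.8 kcal/mol: this step lies inside that span. A median move of +0.6 kcal/mol is less than the scatter around it: the allowance counts for more than the median; take the barrier at B3LYP-D3(BJ)/def2-SVP of a next step computed alike and add the median of its class; the barrier at ωB97M-V/def2-TZVP should lie within 3.0 kcal/mol of that: it held in eight of ten or more of these steps. This step's own barriers, 56.4 kcal/mol at B3LYP-D3(BJ)/def2-SVP and 57.3 kcal/mol at ωB97M-V/def2-TZVP, differ by 0.9 kcal/mol; the class's median added gives a sum of 57.0 kcal/mol, 0.3 kcal/mol away: within the allowance. This step is itself among the 145 steps counted.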